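Notes on the ring closure of two substituted trienes, `[CH2:8]=[CH:5]/[CH:6]=[CH:1]\[C:9](=[CH2:3])c1cccc(Cl)c1` and `[CH2:8]=[CH:5]/[CH:6]=[CH:1]\[C:9](=[CH2:3])Oc1ccccc1`. Drawings first. Both chains run C3, C9, C1, C6, C5, C8, with double bonds drawn at C9-C3, C6-C1 and C8-C5. The two ends, C8 and C3, join, and the chain shuts into the six-membered ring of `Clc1cccc([C:9]2=[CH:1][CH:6]=[CH:5][CH2:8][CH2:3]2)c1` or `[CH:6]1=[CH:5][CH2:8][CH2:3][C:9](Oc2ccccc2)=[CH:1]1`. C8-C3 forms. C9-C3, C6-C1 and C8-C5 each drop to a single bond. C1-C9 and C5-C6 each rise to a double bond.

The one change sits on C9: a 3-chlorophenyl group in one member, a phenoxy group in the other. The first is attached through a ring carbon, the second through oxygen. C9 is itself a reacting atom, bonded directly to C3, one end of the new bond.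

The forecaster reasoned that the 3-chlorophenyl ring would lose some conjugation with the chain on the way to the coiled closing geometry. It reasoned that the oxygen of the phenoxy group would polarise C9-C3 and that this charge separation would help C8-C3 form. It expected the oxygen to let the ring turn away from the curling chain. The forecaster concluded that the phenoxy member would have the lower barrier and guessed a size for the gap.

Energies now: the level is ωB97M-V/def2-TZVP//B3LYP-D3(BJ)/def2-SVP in the gas phase and the energies are given in electronic energy, unless something else is named; a barrier is counted from the reactant at its lowest located minimum. The blind forecast that the phenoxy member would have the lower barrier does not hold: the barrier in electronic energy above the reactant at its lowest located minimum at ωB97M-V/def2-TZVP//B3LYP-D3(BJ)/def2-SVP in the gas phase for the phenoxy member, 29.3 kcal/mol, is higher than that for the 3-chlorophenyl member, 27.1 kcal/mol. On the size, the blind forecast of 2.0 kcal/mol for the gap by which the phenoxy member would lie below the other, both barriers taken in electronic energy above the reactant at its lowest located minimum at ωB97M-V/def2-TZVP//B3LYP-D3(BJ)/def2-SVP in the gas phase, came out 4.2 kcal/mol too large. Set side by side, the barrier in electronic energy above the reactant at its lowest located minimum at ωB97M-V/def2-TZVP//B3LYP-D3(BJ)/def2-SVP in the gas phase of the 3-chlorophenyl member lies 2.2 kcal/mol below that of the phenoxy member.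

A note on terms for the saddle points: by bond order is meant the Wiberg bond order in the IAO basis, at B3LYP-D3(BJ)/def2-SVP. The transition state is central in both members. The group on C9 stands one bond from C3. The bond to ask about at the saddle point is the new one, C8-C3. C8-C3 at the transition state of the phenoxy member, 2.27 Å, and that bond at the transition state of the 3-chlorophenyl member, 2.27 Å, are about the same.

Next, where the step ends: the reaction energy in electronic energy between the separate, relaxed molecules of the two sides at ωB97M-V/def2-TZVP//B3LYP-D3(BJ)/def2-SVP in the gas phase for the phenoxy member, -21.7 kcal/mol, and that for the 3-chlorophenyl member, -22.7 kcal/mol, are about the same. For the geometry's own level, the pair reads across like this: the barrier in electronic energy above the reactant at its lowest located minimum at B3LYP-D3(BJ)/def2-SVP in the gas phase for the phenoxy member, 26.9 kcal/mol, is higher than that for the 3-chlorophenyl member, 24.1 kcal/mol.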